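`CC[C:9](C)=[C:4]=O.COC(C)=[C:5]=[O:1]`

Ethyl and methyl groups sit on C9, and methoxy and methyl groups sit on the unlabelled carbon next to C5, in the two ketenes of `CC[C:9](C)=[C:4]=O.COC(C)=[C:5]=[O:1]>>CC[C@:9]1(C)[C:4](=O)[O:1]/[C:5]1=C(\C)OC`. Each molecule has a central carbon with a double bond on either side. In the ethyl-bearing ketene that central carbon is C4, double-bonded to C9 and to an unlabelled oxygen. In the methoxy-bearing ketene it is C5, double-bonded to O1 and to the unlabelled carbon that holds the methoxy group. The four labelled atoms are thus two bonded pairs, C9 with C4 and C5 with O1, and a double bond joins each pair. Across the arrow the pairs link crosswise: C9 of one molecule bonds to C5 of the other, and O1 bonds to C4. In the product these atoms make up one ring of four members, running C9, C4, O1, C5 and back to C9. The ring is a lactone: C4 keeps its unlabelled oxygen as a carbonyl group and holds O1 as the ring oxygen. C5 keeps its double bond to the carbon with the methoxy and methyl groups, and that carbon stands outside the ring. C9 keeps its ethyl and methyl groups and now has four different substituents, ethyl, methyl, C4 and C5, which makes it a stereocentre. C9-C5 forms and C4-O1 forms, giving two new bonds. The product holds every atom of both ketenes. How high is the barrier to this step?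

Energies are electronic, at B3LYP-D3(BJ)/def2-SVP; the barrier is counted from the complex of the two partners; each number in a solvent rests on single points at the gas-phase geometries and is set against the gas phase; 0.5 kcal/mol or less counts as about the same. The calculation gives the step a barrier of 15.6 kcal/mol in the gas phase. The conductor-like model lowers the barrier by 5.5 kcal/mol in acetonitrile and lowers it by 2.9 kcal/mol in toluene. SMD lowers the barrier by 5.4 kcal/mol in acetonitrile and lowers it by 2.6 kcal/mol in toluene. Which of the two continuum models is used, the conductor-like one or SMD, moves the barrier by no more than 0.5 kcal/mol for either solvent. Charges are IAO charges. As drawn, C9 is the ketene carbon bearing ethyl and methyl, C4 is the central carbon bonded to it, C5 is the central carbon of the other ketene and O1 is the oxygen on C5; C9-C5 forms, C4-O1 forms, C9-C4 drops to a single bond and C5-O1 drops to a single bond. At the transition state the labelled atoms bear about as much charge, signs aside, as at the reactant end of the path. Take 100 steps computed alike whose labelled atoms bear about as much charge, signs aside, at the transition state: acetonitrile in the conductor-like model lowers the barrier in 51 of them, leaves it about the same in 33 and raises it in 16; this step is among the 51 with the lower barrier; in SMD acetonitrile lowers this step's barrier.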